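`CO[C:6]1=[N:4][C@H:7](c2cccc(Cl)c2)[CH2:1]1>>CO[C:6](/[N:4]=[CH:7]/c1cccc(Cl)c1)=[CH2:1]`

`CO[C:6]1=[N:4][C@H:7](C2OCCO2)[CH2:1]1>>CO[C:6](/[N:4]=[CH:7]/C1OCCO1)=[CH2:1]`

The two reactions shown share their class: either one, taken from left to right as drawn, is a four-electron ring opening of a 1-azetine.

Both members start from the same core: a four-membered ring of C1, C6, N4 and C7, with a methoxy group on C6, a double bond between C6 and N4, and C1 as a ring methylene carbon. On the right-hand side of each reaction the ring is open, and a chain of four atoms runs from C1 through C6 and N4 to C7. The bond changes are the same in both members. C1-C7 breaks. C1-C6 rises to a double bond, and C1 becomes a methylene end. N4-C7 rises to a double bond. C6-N4 drops to a single bond. The one group that differs stands on C7: the 3-chlorophenyl member carries a 3-chlorophenyl group there, and the 1,3-dioxolan-2-yl member carries a five-membered ring with two oxygen atoms flanking the attached carbon. In each member this group is bonded directly to C7, an atom whose bonds change, on both sides of the reaction. On the left-hand side C7 is joined to N4 and C1 within the ring; on the right-hand side its chain neighbour is N4. The chlorine atom lies further off, at the meta position of the benzene ring.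

Gas phase and electronic energy are common to the four reaction energies; both reaction energies are defined alike: the difference between the reactant and the product, each at its lowest located minimum, with the left-hand side subtracted; the four numbers rest on the structures optimised at B3LYP-D3(BJ)/def2-SVP; two reaction energies within 1.0 kcal/mol of each other are too close to call; otherwise the more negative one is named as the lower. For the reaction energy at B3LYP-D3(BJ)/def2-SVP the calculation returns -5.5 kcal/mol for the 3-chlorophenyl member and 4.5 kcal/mol for the 1,3-dioxolan-2-yl member; the two differ by 10.0 kcal/mol, with the 3-chlorophenyl member the lower. Taken at ωB97M-V/def2-TZVP, the reaction energy is 1.6 kcal/mol in the 3-chlorophenyl member's case and 9.1 kcal/mol in the 1,3-dioxolan-2-yl member's; the difference comes to 7.5 kcal/mol, and the lower value belongs to the 3-chlorophenyl member. Subtracting the 3-chlorophenyl member's reaction energy from the 1,3-dioxolan-2-yl member's gives the energy of a formal exchange: the 1,3-dioxolan-2-yl member's reaction forwards, the 3-chlorophenyl member's backwards. Putting ωB97M-V/def2-TZVP in place of B3LYP-D3(BJ)/def2-SVP shifts the 3-chlorophenyl member's reaction energy by +7.1 kcal/mol and the 1,3-dioxolan-2-yl member's by +4.6 kcal/mol; the difference reads +10.0 kcal/mol at B3LYP-D3(BJ)/def2-SVP and +7.5 kcal/mol at ωB97M-V/def2-TZVP and so changes by 2.5 kcal/mol. For this class the count runs over 399 pairs, which draw on 336 reactions: signs aside, the median is 5.2 kcal/mol for a reaction energy's shift and 0.8 kcal/mol for a difference's change, and 1.6 kcal/mol bounds the change in eight pairs out of ten; a lower member can be named at B3LYP-D3(BJ)/def2-SVP in 308 pairs: at ωB97M-V/def2-TZVP the same member is lower in 261, the other in none, and the call is too close in 47; that count includes this pair. On a further pair from this class, carry the difference at B3LYP-D3(BJ)/def2-SVP over unchanged; eight times out of ten the difference at ωB97M-V/def2-TZVP lies within 1.6 kcal/mol of that; of the 308 ranked pairs the ranking survives in 261; one reaction energy alone shifts by 5.2 kcal/mol in the median, at least double the 0.8 kcal/mol of a difference; the counts compare one setting with the other and give no verdict on either level. This pair: a change of 2.5 kcal/mol in the difference, outside the 1.6 kcal/mol that covers eight pairs in ten; and the 3-chlorophenyl member keeps the lower reaction energy from B3LYP-D3(BJ)/def2-SVP to ωB97M-V/def2-TZVP.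

How often such an estimate holds was counted on some computed cases of the class; for further cases it may hold less often.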